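`[C:6](N1CCCC1)([N:9]1[CH2:5][CH2:7][CH:1]([c:8]2noc3c2ccc(c3)F)[CH2:4][CH2:2]1)=[O:3]`

The saturated ring C5-C7-C1-C4-C2-N9 is the part that folds in `[C:6](N1CCCC1)([N:9]1[CH2:5][CH2:7][CH:1]([c:8]2noc3c2ccc(c3)F)[CH2:4][CH2:2]1)=[O:3]`. No bond forms or breaks: this is a piperidine ring leaving its chair. At opposite ends of this ring stand its two substituted atoms, C1 and N9. C7 and C4 flank C1, while C5 and C2 flank N9. C1 carries C8, a carbon of the fused benzisoxazole, whose benzene ring bears a fluorine atom. A neural network potential named OrbMol v2 gave the energies and geometries. N9 carries C6, a carbonyl carbon bonded to O3 and to the nitrogen of a pyrrolidine ring. The drawing leaves several questions open. Where does C8 stand in the chair, and what form does the ring reach at the end? What happens to the bond angles at N9, and what tilt about C6-N9 appears at the top? How much energy does the passage demand? In the chair, C8 on C1 is equatorial. A chair stands at the start and a boat-like form at the end. The potential was fitted to ωB97M-V/def2-TZVPD. The sum of the three bond angles at N9 moves from about 345° through 354° at the top to about 355°. At the top the tilt about C6-N9, counted from flat, comes to about 5°. Gas-phase electronic energy is meant, counted from the starting minimum. The path from the chair crosses a saddle point 9.1 kcal/mol above the start. The path was followed from a single starting conformer. Counted from the start, the final form is 3.7 kcal/mol higher. The boat-like form faces 5.4 kcal/mol for the reverse step. Other ways out of this chair, and the other chair, were not computed.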